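`Br[c:9]1o[cH:7][cH:3][cH:2]1.COC(=O)[C:1](F)=[CH2:6]`

Furan pair, one change on the alkene. As drawn, `Br[c:9]1[cH:2][cH:3][cH:7]o1` carries bromine on C9, next to the ring oxygen, and C7, the other carbon beside that oxygen, carries hydrogen. The alkene partner has a methylene end, C6, and a substituted end, C1, with the ester group on C1. The members differ in the second group on C1: fluorine in `[CH2:6]=[C:1](F)C(=O)OC`, bromine in `[CH2:6]=[C:1](Br)C(=O)OC`. C9-C6 and C7-C1 form. In the same step C2-C3 rises to a double bond, and C9-C2, C3-C7 and C6-C1 each drop to a single bond. The varied group stands right on C1, an atom that gains a bond.

From the structures one would expect the halogen to matter mainly through its effect on C1 itself. The forecaster reasoned that strong withdrawal by fluorine would sharpen the electron-poor character of the alkene and invite attack by the furan. The forecaster thought that a fluorine-bearing C1 would go tetrahedral at a lower cost. The forecaster judged that bromine would withdraw less and would stand in the way of the ester as C1 bent toward C7. The forecaster expected some offset from the polarizability of bromine. The forecaster concluded that the fluoro member would have the lower barrier, and it guessed a figure for the gap.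

The level is ωB97M-V/def2-TZVP//B3LYP-D3(BJ)/def2-SVP in the gas phase and the energies are given in electronic energy, unless something else is named; a barrier is counted from the separated molecules. The blind forecast that the fluoro member would have the lower barrier does not hold: the barrier in electronic energy above the separated molecules at ωB97M-V/def2-TZVP//B3LYP-D3(BJ)/def2-SVP in the gas phase for the fluoro member, 19.7 kcal/mol, is higher than that for the bromo member, 17.6 kcal/mol. On the size of the gap, the blind forecast of 1.5 kcal/mol for the gap by which the fluoro member would lie below the other, both barriers taken in electronic energy above the separated molecules at ωB97M-V/def2-TZVP//B3LYP-D3(BJ)/def2-SVP in the gas phase, came out 3.6 kcal/mol too large. In the calculation, going from the fluoro member to the bromo member, the barrier in electronic energy above the separated molecules at ωB97M-V/def2-TZVP//B3LYP-D3(BJ)/def2-SVP in the gas phase of the bromo member lies 2.1 kcal/mol below that of the fluoro member.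

Now the transition states. The varied group stands on C1. The bond to ask about next is C7-C1, which forms at that atom. In the optimised structures, C7-C1 at the transition state of the fluoro member, 2.27 Å, is shorter than that bond at the transition state of the bromo member, 2.42 Å. Within the fluoro member, C9-C6 at the transition state of the fluoro member, 1.99 Å, is shorter than C7-C1, 2.27 Å. Within the bromo member, C7-C1 at the transition state of the bromo member, 2.42 Å, is longer than C9-C6, 1.93 Å. By bond order is meant the Wiberg bond order in the IAO basis, at B3LYP-D3(BJ)/def2-SVP. C9-C6 is further along than C7-C1 at the transition state of the bromo member. For the forming bonds as a pair, the mean share of their change in bond order that the two forming bonds have made at the transition state of the fluoro member, 44%, and that at the transition state of the bromo member, 42%, are about the same. The transition state is central in both members. On how evenly the two bonds change, the synchronicity at the transition state of the fluoro member, 0.79, is larger than that at the transition state of the bromo member, 0.68. Where the step ends, the reaction energy in electronic energy between the separate, relaxed molecules of the two sides at ωB97M-V/def2-TZVP//B3LYP-D3(BJ)/def2-SVP in the gas phase for the bromo member, -18.5 kcal/mol, is lower than that for the fluoro member, -16.9 kcal/mol.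

Back to C9-C6, the bond that joins the methylene end to the bromine-bearing carbon of the furan. C9-C6 at the transition state of the bromo member, 1.93 Å, is shorter than that bond at the transition state of the fluoro member, 1.99 Å. Does the C9-C6 distance go along with the barrier in this pair?

In this pair the lower barrier in electronic energy above the separated molecules at ωB97M-V/def2-TZVP//B3LYP-D3(BJ)/def2-SVP in the gas phase goes with the shorter C9-C6 distance at the transition state.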